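In the reaction `CC(C)C[C:6](=[CH2:7])[CH2:9][O:4][C:8](C)=[S:3]>>CC(C)C[C:6]([CH2:7][S:3][C:8](C)=[O:4])=[CH2:9]`, an isobutyl group sits on C6, next to the methylene carbons C7 and C9, and a methyl group sits on C8, between O4 and S3.

As drawn, from left to right, this step is a [3,3] rearrangement of an O-allylic thiono compound to the S-allylic thiolo compound, drawn as one step.

The reactant `[CH2:7]=[C:6]([CH2:9][O:4][C:8](C)=[S:3])CC(C)C` is the O-allylic side: C9 joins C6 to O4, C6 is double-bonded to C7, a terminal methylene carbon, and O4 carries a thioacetyl group, in which C8 is double-bonded to S3. The product `[CH2:9]=[C:6]([CH2:7][S:3][C:8](C)=[O:4])CC(C)C` is the S-allylic side: C7 joins C6 to S3, C9 is the terminal methylene carbon, and S3 carries an acetyl group, in which C8 is double-bonded to O4. From left to right, S3-C7 is the new bond and O4-C9 is lost. C8-O4 rises to a double bond, and S3-C8 drops to a single bond. C9-C6 rises to a double bond, and C6-C7 drops to a single bond. Each of C7 and C9 carries two hydrogens and has C6 as its sole carbon neighbour, while C6 and C8 carry no hydrogen.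

The energies are electronic, in the gas phase; only the level of the energy changes: the geometries are those of B3LYP-D3(BJ)/def2-SVP; a reaction energy is the difference between the reactant and the product, each at its lowest located minimum.

This step's reaction energy is -11.6 kcal/mol at B3LYP-D3(BJ)/def2-SVP and -12.2 kcal/mol at ωB97M-V/def2-TZVP: a shift of -0.6 kcal/mol.

Over 344 counted steps of this class, the median shift is -1.3 kcal/mol, with eight of ten between -1.9 kcal/mol and -0.8 kcal/mol; this step is among those counted and lies over that span.

With a further step of this class in hand, take 1.3 kcal/mol off its reaction energy at B3LYP-D3(BJ)/def2-SVP to estimate the one at ωB97M-V/def2-TZVP, allowing 0.6 kcal/mol (how far the span above reaches from its median); the margin is on the shift between the two levels alone, not on how accurate either level is.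

For this step the rule yields -11.6 kcal/mol less 1.3 kcal/mol, that is -12.9 kcal/mol, against -12.2 kcal/mol at ωB97M-V/def2-TZVP; the difference, 0.7 kcal/mol, is outside the margin.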